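How does this amino-laden chain close into a ring, and how high is the climb?

Let us start from the drawing alone. Here is the reaction: `C/[CH:6]=[C:4](\N)[C:5](N)=[C:1](N)N>>C[C@@H:6]1[C:1](N)(N)[C:5](N)=[C:4]1N`. The reacting chain runs C6, C4, C5, C1. At one end, C1 carries two amino groups. Next to it, C5 carries one amino group, and C4 carries one as well. At the other end, C6 carries a methyl group and a hydrogen. In the reactant the bonds C4-C6 and C5-C1 are drawn double, with C5-C4 single between them. In the product the two ends are joined, so a ring closes. The drawn product holds a ring of four carbons, with C1 now saturated and bearing both its amino groups, and C6 drawn as a stereocentre. C1-C6 forms as a new bond. C5-C1 drops to a single bond, C4-C6 drops to a single bond, and C5-C4 rises to a double bond. No bond breaks.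

Now, what might one make of these structures with no calculation at hand? The forecaster reasoned that closing the ring would take the two amino groups on C1 out of conjugation. It expected that only the amino groups on C4 and C5 would keep a double bond to donate into. The forecaster also thought that a new four-membered ring would add to the cost. The closure should therefore be clearly uphill, and the forecaster concluded that the transition state should be late, resembling the product. For the height, the forecaster reasoned that the chain would have to twist and pay for the ring before the new sigma bond formed. It thought that amino groups on the ends should ease the twisting somewhat, while the lost conjugation should work against that. From these two pulls the forecaster guessed a value for the barrier. It reasoned that there would be one transition state with no intermediate, so the path would run in a single stage.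

Now for the calculation. What follows is electronic energy at B3LYP-D3(BJ)/def2-SVP in the gas phase wherever nothing else is named, with each barrier counted from the minimum at the reactant end of the path. Charges are IAO charges and bond orders are Wiberg bond orders in the IAO basis. The atoms to watch along the path are the two chain ends, C1 and C6. 25% into the stretch of the path in which the bonds change, the electronic energy at B3LYP-D3(BJ)/def2-SVP in the gas phase stands at 23.7 kcal/mol above the minimum at the reactant end of the path; C1-C6 is 2.63 Å long (bond order 0.11).

Where does the top of the climb lie? The transition state comes at 66% of the stretch of the path in which the bonds change. And how far has the new bond come by then? C1-C6 reaches half of its change at 66% of that stretch. The height of that top is the next thing to ask. The climb comes out as a barrier in electronic energy above the minimum at the reactant end of the path at B3LYP-D3(BJ)/def2-SVP in the gas phase that comes to 37.4 kcal/mol. Alongside it stands a barrier in electronic energy above the minimum at the reactant end of the path at ωB97M-V/def2-TZVP//B3LYP-D3(BJ)/def2-SVP in the gas phase that comes to 38.8 kcal/mol. On the height, the blind forecast of 36.0 kcal/mol for the barrier in electronic energy above the minimum at the reactant end of the path at B3LYP-D3(BJ)/def2-SVP in the gas phase came out 1.4 kcal/mol too low, which counts as a hit. The blind forecast that the transition state would be late does not hold: judged by how far the bond changes have come, the transition state is central. And the path as a whole, how many stages does it have? The forecast that the path would run in one stage holds: the path has a single stage.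

Now look at C1 and C6 once more, on the far side of the saddle point. 99% into the stretch of the path in which the bonds change, the electronic energy at B3LYP-D3(BJ)/def2-SVP in the gas phase stands at 25.4 kcal/mol above the minimum at the reactant end of the path; C1-C6 is 1.68 Å long (bond order 0.86). At 99% of that stretch the path is not yet at its end: the energy there lies 11.2 kcal/mol above the minimum at the product end of the path. The closure has a reaction energy of 14.2 kcal/mol in electronic energy between the minima at the two ends of the path at B3LYP-D3(BJ)/def2-SVP in the gas phase.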